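The step in front of me: `O=[S@@:5]1[CH2:6][CH:9]=[CH:2][C@H:1](c2ccncc2)[O:7]1>>O=[S:5]=[O:7].c1cc(/[CH:1]=[CH:2]\[CH:9]=[CH2:6])ccn1`. The forecaster thought of a ring that would open at two bonds in one event.

As drawn, from left to right, this step is a retro-hetero-Diels-Alder loss of sulfur dioxide from a sultine to a diene.

I read the drawing myself. The ring has six atoms as drawn: S5, C6, C9, C2, C1 and O7. C2 and C9 share the ring double bond. C1 carries the pyridyl ring and is bonded to O7. C6 is a methylene end bonded to S5. S5 carries one further oxygen outside the ring. On the right of the arrow, S5 and O7 leave as sulfur dioxide. C1, C2, C9 and C6 stay behind as a chain of four carbons, with the pyridyl ring still on C1. Two bonds break: C6-S5 and C1-O7. C9-C2 drops to a single bond. C6-C9 and C2-C1 rise to double bonds. O7-S5 rises to a double bond as well.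

Now the structures have to become expectations. The forecaster reasoned that the two breaking bonds would behave very differently. It argued that pi character growing at C1 would spread into the pyridyl ring and the neighbouring double bond. It guessed a length for C1-O7 on those grounds. The forecaster pictured C6-S5 as a softer bond, and mistook C6, which is allylic, for an unactivated methylene. It expected sulfur to gain its second double bond to oxygen only as the ring opened. It guessed a length for C6-S5 from that. The forecaster concluded that these stretches should put the transition state in the middle of the path. The forecaster reasoned that the weak carbon-oxygen bond and a strong new sulfur-oxygen double bond would drive the loss of sulfur dioxide. It expected the pyridyl ring on C1 to bring the barrier down further. It guessed one number for the barrier.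

That leaves me four items to test: two lengths, one position, one barrier. I take them one at a time.

I start with C6-S5. The calculation runs from C6-S5 measuring 1.87 Å at the reactant end of the path to C6-S5 measuring 2.28 Å at the transition state. The forecast of 2.45 Å for C6-S5 is 0.17 Å longer than the calculated value.

Now the other breaking bond. The optimised structures give C1-O7 measuring 1.44 Å at the reactant end of the path and C1-O7 measuring 1.98 Å at the transition state. The forecast of 2.05 Å for C1-O7 is 0.07 Å longer than the calculated value and counts as a hit.

Lengths alone leave the look of the transition state open. I turn to the bonding. Bond orders are Wiberg bond orders in the IAO basis and charges are IAO charges, at B3LYP-D3(BJ)/def2-SVP. The bond order of C6-S5 at the transition state, 0.43, and that of C1-O7, 0.38, are about the same. Around the ring I read C6-C9 with a bond order of 1.38 at the transition state and C2-C1 with a bond order of 1.33. Beside them stand C9-C2 with a bond order of 1.48 and O7-S5 with a bond order of 1.10.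

Charges next, each atom at both points. On O7 I find a charge of -0.57 e on O7 at the reactant end of the path and a charge of -0.69 e on O7 at the transition state. On S5 I find a charge of 1.24 e on S5 at the reactant end of the path and a charge of 1.26 e on S5 at the transition state.

How far have the breaking bonds come? C6-S5 has made 51% of its change in bond order, and C1-O7 has made 59% of its change in bond order. The two breaking bonds have made 55% of their change in bond order on average. I also note a synchronicity of 0.93 at the transition state. Along the path the bonds change in one stage. By these measures the two breaking bonds behave more alike than the forecaster expected.

Where on the path does this structure stand? The blind forecast that the transition state would be central holds: the saddle point is central.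

One item remains, the energy. What follows is electronic energy at B3LYP-D3(BJ)/def2-TZVP on geometries from B3LYP-D3(BJ)/def2-SVP in the gas phase wherever nothing else is named, with each barrier counted from the reactant at its lowest located minimum. The path computed for this step runs through the exo saddle point. For the whole step, the calculation gives a reaction energy of 1.6 kcal/mol in electronic energy between the separate, relaxed molecules of the two sides at B3LYP-D3(BJ)/def2-TZVP//B3LYP-D3(BJ)/def2-SVP in the gas phase. The climb itself comes out as a 17.7 kcal/mol barrier in electronic energy above the reactant at its lowest located minimum at B3LYP-D3(BJ)/def2-TZVP//B3LYP-D3(BJ)/def2-SVP in the gas phase. The blind forecast of 23.0 kcal/mol for the barrier in electronic energy above the reactant at its lowest located minimum at B3LYP-D3(BJ)/def2-TZVP//B3LYP-D3(BJ)/def2-SVP in the gas phase lies 5.3 kcal/mol over the calculated value. This step's barrier is better taken from ωB97M-V/def2-TZVP, which on the same geometries gives 28.1 kcal/mol. ωB97M-V/def2-TZVP also gives this step a reaction energy of +7.3 kcal/mol, though it may overshoot there.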